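Every bond stays in place on both sides of this step, and the same atoms remain joined. This is the molecule: `C1(CCCC1)C[C@H](CN(C=O)O)C(=[O:9])[N:5]1[C@@H:4](C=CC1)[C:1](=[O:7])[NH:3][c:6]1ccc(F)c[cH:8]1`. Behind structures and energies stands a neural network potential, OrbMol v2. I begin at C1, the carbonyl carbon that carries O7. C1 is bonded to N3, and N3 holds H3 and the fluorinated benzene ring through C6. The fluorine sits opposite C6 on that ring. On its other side C1 is bonded to C4, a ring carbon beside N5 in a five-membered ring with a carbon-carbon double bond. N5 carries another carbonyl, the one with O9. Behind that carbonyl runs a chain with a cyclopentyl group and a formyl group on a hydroxylated nitrogen. What happens here is a rotation around the carbon-nitrogen bond in an N-aryl amide. The hinge is C1-N3. H3 and C6 are the groups on N3 that sweep around it, and I take O7 as my mark on the carbon side.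

The drawing leaves me with questions. Which atom faces O7 at each end? How far does the hinge stretch on the way over? Does N3 keep its shape there? What becomes of the contact between H3 and O9? Do the neighbouring groups sit still? What does the passage cost?

I take the sweep first. In the starting form C6 stands on the side of O7, and in the final form H3 does. The torsion angle O7-C1-N3-C6 is about 15° in the starting form, -68° at the top of the barrier and about 170° in the final form. The dihedral angle O7-C1-N3-H3 reads 61° at the top of the barrier, against about 175° in the starting form and about 0° in the final form. At the top of the barrier C6 and H3 straddle the carbonyl plane and lean toward O7.

Now I look at the hinge itself. C1-N3 reads 1.44 Å at the top of the barrier, against 1.36 Å in the starting form and 1.36 Å in the final form. The angle sum at N3 goes from 358° in the starting form to about 340° at the top of the barrier and to 359° in the final form. C1-O7 stands at 1.20 Å at the top of the barrier, against 1.21 Å in the starting form and 1.21 Å in the final form.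

Next comes the contact. In the starting form H3···O9 is 1.9 Å, at the top of the barrier 4.2 Å, in the final form 4.3 Å.

Then I check the surroundings. The group joined through C4-C1 turns as well. The dihedral angle N5-C4-C1-O7 goes from about -105° in the starting form to -5° at the top of the barrier and to about -35° in the final form. A turn about N3-C6 comes with the motion. The tilt about N3-C6, counted from flat, reads about 15° at the top of the barrier, against about 10° in the starting form and about 55° in the final form.

The potential was trained to match ωB97M-V in def2-TZVPD. With the shapes settled, I turn to the energies. Energies are gas-phase electronic energy, counted from the first minimum, save where noted. I read a barrier of 21.4 kcal/mol in electronic energy and a barrier of 19.7 kcal/mol in free energy at 298 K, low modes treated after Grimme. A single initial conformer underlies the barrier. The step ends 5.7 kcal/mol above its start in electronic energy. In free energy at 298 K the end lies at 4.3 kcal/mol against the start. My notes also list 15.7 kcal/mol in electronic energy for the reverse step. Just one of the two paths over the top was followed.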